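The groups around the reacting atoms can be read straight off the drawing: `COC(=O)C[NH2+:7][BH3-:5].c1csc([CH:3]=[O:1])c1>>COC(=O)C[NH:7][BH2:5].c1csc([CH2:3][OH:1])c1`. The step drawn here, read from left to right, is a transfer of two hydrogens from an amine borane to a carbonyl group. The amine borane on the left has a formal plus charge on N7 and a formal minus charge on B5, and these two atoms are bonded to each other. N7 holds two hydrogens, one of them H7, and a methylene group that leads to a methyl ester. B5 holds three hydrogens, one of them H5. The carbonyl partner is an aldehyde on a thiophene ring: C3 holds one hydrogen and a double bond to O1, and it is attached to the ring at the carbon next to sulfur. Two bonds break, H7-N7 and B5-H5. Two bonds form: H5 passes from B5 to C3, giving H5-C3, and H7 passes from N7 to O1, giving H7-O1. C3-O1 drops to a single bond. The boron product on the right is drawn without formal charges, with one hydrogen on N7 and two on B5. In the alcohol, C3 holds two hydrogens and O1 is the oxygen of a hydroxyl group. A solvent model enters by single points alone, on the geometries optimised in the gas phase; the zero of every barrier is the separated molecules; the barriers told here are electronic energies, all at B3LYP-D3(BJ)/def2-SVP. This step's barrier is 2.4 kcal/mol in the gas phase and 11.0 kcal/mol in a conductor-like polarizable continuum model of acetonitrile, and the shift is +8.6 kcal/mol. In the class as counted, 63 steps, a median shift of +9.6 kcal/mol is found, and a span of +8.3 kcal/mol to +10.7 kcal/mol for eight of ten; this step is not one of the counted; it lies within that span. Turning to a further step of this class, its barrier in the gas phase plus 9.6 kcal/mol stands for the one in the conductor-like model of acetonitrile, the margin being 1.3 kcal/mol, the farthest that the span runs from its median; no error of a continuum model is in that margin, only the spread of the shift. This step's barrier by the rule is 2.4 kcal/mol plus 9.6 kcal/mol, which is 12.0 kcal/mol, and the calculation in the conductor-like model of acetonitrile has 11.0 kcal/mol, and that leaves 1.0 kcal/mol, inside the margin; without the 9.6 kcal/mol of the rule the gap is 8.6 kcal/mol.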